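Let me start with what is drawn. One molecule is `O=C1CC[N+:5](=[CH2:9])[N-:4]1`. Its ring has five atoms. N4 carries the carbonyl carbon, and N5 carries the methylene carbon C9 through a double bond. The other molecule is `FC(F)(F)[C:8]#[CH:6]`, a terminal alkyne with a trifluoromethyl group on C8. C6 is the terminal carbon and carries one hydrogen. The second member swaps that alkyne for `CO[C:8]#[CH:6]`, with a methoxy group on C8. That is the one change. Everything else stays the same.

Now the reaction as drawn: `O=C1CC[N+:5](=[CH2:9])[N-:4]1.FC(F)(F)[C:8]#[CH:6]>>O=C1CC[N:5]2[CH2:9][C:8](C(F)(F)F)=[CH:6][N:4]12`. Two bonds form, C9-C8 and N4-C6. C9-N5 drops to a single bond. C8 and C6 end up joined by a double bond. The product has two rings of five atoms each, and they share a nitrogen-nitrogen bond. I note the position. The changed group sits directly on C8, an atom that gains a bond.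

What would one expect from the structures alone? The forecaster reasoned that N4 would be the nucleophilic end and C9 the electrophilic end. The forecaster argued that the trifluoromethyl alkyne would be electron-poor and would accept a nucleophile at C6. Negative character should then grow on C8, next to the withdrawing group. The forecaster pictured each new bond pairing a nucleophilic end with an electrophilic end. The forecaster reasoned that the methoxy alkyne would be the opposite case, with C6 nucleophilic and C8 electrophilic. N4 to C6 would then pair two nucleophilic centres, and C9 to C8 would pair two electrophilic ones. The forecaster expected a lower barrier for the trifluoromethyl member and guessed a size for the gap.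

Here the level is ωB97M-V/def2-TZVP//B3LYP-D3(BJ)/def2-SVP in the gas phase, energies are told in electronic energy and a barrier is measured from the separated molecules, save where something else is named. The blind forecast that the trifluoromethyl member would have the lower barrier holds: the barrier in electronic energy above the separated molecules at ωB97M-V/def2-TZVP//B3LYP-D3(BJ)/def2-SVP in the gas phase for the methoxy member, 9.9 kcal/mol, is higher than that for the trifluoromethyl member, 3.7 kcal/mol. On the size, the blind forecast of 6.0 kcal/mol for the gap by which the trifluoromethyl member would lie below the other, both barriers taken in electronic energy above the separated molecules at ωB97M-V/def2-TZVP//B3LYP-D3(BJ)/def2-SVP in the gas phase, came out 0.2 kcal/mol too small, which counts as a hit. Going from one member to the other, the barrier in electronic energy above the separated molecules at ωB97M-V/def2-TZVP//B3LYP-D3(BJ)/def2-SVP in the gas phase of the methoxy member lies 6.2 kcal/mol above that of the trifluoromethyl member.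

Now each transition state, one forming bond at a time. The changed group stands on C8. I ask about C9-C8 now. C9-C8 at the transition state of the trifluoromethyl member, 2.26 Å, is longer than that bond at the transition state of the methoxy member, 2.16 Å. Next I go to the terminal carbon and take N4-C6. N4-C6 at the transition state of the trifluoromethyl member, 2.20 Å, is shorter than that bond at the transition state of the methoxy member, 2.38 Å.

Now I change the yardstick. The bond orders are of Wiberg's kind, in the IAO basis, at B3LYP-D3(BJ)/def2-SVP. I take the trifluoromethyl member on its own. At the transition state of the trifluoromethyl member, C9-C8 and N4-C6 are about equally far along. Then I put both members beside each other. The two members are about the same in the share of its change in bond order that C9-C8 has made and the share of its change in bond order that N4-C6 has made, all at the transition state. Where on the path do they stand? The transition state is early in both members.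

Now the end of the step. The reaction energy in electronic energy between the separate, relaxed molecules of the two sides at ωB97M-V/def2-TZVP//B3LYP-D3(BJ)/def2-SVP in the gas phase for the trifluoromethyl member, -66.4 kcal/mol, and that for the methoxy member, -66.4 kcal/mol, are about the same. I come back to the barriers for a moment. The barrier in electronic energy above the separated molecules at B3LYP-D3(BJ)/def2-SVP in the gas phase for the trifluoromethyl member, -0.4 kcal/mol, is lower than that for the methoxy member, 5.8 kcal/mol.

One question remains for me. Does the N4-C6 distance at the transition state go along with the barrier in this pair?

In this pair the lower barrier in electronic energy above the separated molecules at ωB97M-V/def2-TZVP//B3LYP-D3(BJ)/def2-SVP in the gas phase goes with the shorter N4-C6 distance at the transition state.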